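Note for later on this cycloaddition: one pair of starting structures, two paths, and the fork lies in a name, with the new bonds identical on both. The diene is furan, `o1[cH:2][cH:6][cH:8][cH:5]1`, and the dienophile is methyl acrylate, `COC(=O)[CH:9]=[CH2:3]`. The endo path as drawn: `o1[cH:2][cH:6][cH:8][cH:5]1.COC(=O)[CH:9]=[CH2:3]>>COC(=O)[C@H:9]1[C@@H:5]2O[C@@H:2]([CH:6]=[CH:8]2)[CH2:3]1`. The exo path as drawn: `o1[cH:2][cH:6][cH:8][cH:5]1.COC(=O)[CH:9]=[CH2:3]>>COC(=O)[C@@H:9]1[C@@H:5]2O[C@@H:2]([CH:6]=[CH:8]2)[CH2:3]1`.

Reading the labels: C2 and C5 are the two ring carbons bonded to oxygen, and C6 and C8 are the diene's two inner carbons. C3 is the methylene end of the dienophile, and C9 carries the ester group. Two bonds form on each path, C2-C3 and C5-C9. In the drawn product C6-C8 rises to a double bond, C2-C6 and C8-C5 each drop to a single bond, and C3-C9 drops to a single bond. Walking round C2, C3, C9, C5, C8 and C6 closes a six-membered carbon ring, and the oxygen stays bonded to C2 and C5 as a bridge across it. The exo drawing carries the same labels on the same atoms, so all of this goes for both paths.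

The products, `COC(=O)[C@@H:9]1[CH2:3][C@@H:2]2[CH:6]=[CH:8][C@H:5]1O2` for endo and `COC(=O)[C@H:9]1[CH2:3][C@@H:2]2[CH:6]=[CH:8][C@H:5]1O2` for exo, share their connectivity and differ in the configuration at C9. The name hangs on one group, the methoxycarbonyl group on the dienophile: on the endo path it points towards the diene's two inner carbons, on the exo path away from them. Both transition states have a ring of six reacting atoms, and both are s-cis: the carbonyl group on C9 has its oxygen on the same side of its bond to C9 as the double bond C3-C9.

One definition to keep in mind for the bonds: by bond order is meant the Wiberg bond order in the IAO basis, at B3LYP-D3(BJ)/def2-SVP.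

Open questions for this pair. How high is each barrier? How far apart are the two? At each transition state, which of C2-C3 and C5-C9 has come further? Where on the path does each saddle point stand? And what does each product come to in reaction energy?

Now the energies, with one convention to note: what follows is electronic energy at ωB97M-V/def2-TZVP on geometries from B3LYP-D3(BJ)/def2-SVP in the gas phase, with each barrier counted from the separated molecules, wherever nothing else is named. For the two barriers themselves, the calculation has it that from the exo path to the endo path the barrier in electronic energy above the separated molecules at ωB97M-V/def2-TZVP//B3LYP-D3(BJ)/def2-SVP in the gas phase goes down by 1.4 kcal/mol, from 19.2 kcal/mol to 17.8 kcal/mol. The verdict for these notes: the endo path is favoured over the exo path, of the paths computed.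

How do the two transition states compare in the progress of their new bonds? The two paths are about the same in the mean share of their change in bond order that the two forming bonds have made, the share of its change in bond order that C2-C3 has made, the share of its change in bond order that C5-C9 has made and the synchronicity, all at the transition state. That leaves each path's own ordering of the pair. Take the endo saddle point and put C2-C3 beside C5-C9: at the endo transition state, C5-C9 is less advanced than C2-C3. For the exo path, the optimised structure gives: C2-C3 is further along than C5-C9 at the exo transition state.

Where does each saddle point stand between the starting structures and the product? The transition state is central in both paths.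

Now the two products. The endo path comes to a reaction energy of -14.0 kcal/mol in electronic energy between the separate, relaxed molecules of the two sides at ωB97M-V/def2-TZVP//B3LYP-D3(BJ)/def2-SVP in the gas phase on the endo path. The exo path comes to a reaction energy of -13.4 kcal/mol in electronic energy between the separate, relaxed molecules of the two sides at ωB97M-V/def2-TZVP//B3LYP-D3(BJ)/def2-SVP in the gas phase on the exo path. Side by side, the reaction energy in electronic energy between the separate, relaxed molecules of the two sides at ωB97M-V/def2-TZVP//B3LYP-D3(BJ)/def2-SVP in the gas phase on the exo path, -13.4 kcal/mol, and that on the endo path, -14.0 kcal/mol, are about the same.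

One more pair to keep beside the gap above. The endo path also has a barrier of 14.1 kcal/mol in electronic energy above the separated molecules at B3LYP-D3(BJ)/def2-SVP in the gas phase on the endo path. The exo path also has a barrier of 15.8 kcal/mol in electronic energy above the separated molecules at B3LYP-D3(BJ)/def2-SVP in the gas phase on the exo path. Side by side, the barrier in electronic energy above the separated molecules at B3LYP-D3(BJ)/def2-SVP in the gas phase on the exo path, 15.8 kcal/mol, is higher than that on the endo path, 14.1 kcal/mol.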